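What barrier and what reaction energy does the step `C=CC[N:8]=[N+:3]=[N-:5].C[C:4](C=O)=[CH2:7]>>C=CC[N:8]1[N:3]=[N:5][C@:4](C)(C=O)[CH2:7]1` have at each level of theory, when the structures stay as optimised at one level?

Start with the groups on the reacting atoms. N8 carries a chain of three carbons that ends in a carbon-carbon double bond. N8 is joined to N3, which bears the positive formal charge, and N5 at the other end of the azide bears the negative one. In the alkene, C4 carries a methyl group and the carbonyl group of an aldehyde, while C7 is a methylene end. Two bonds form, N8-C7 and N5-C4. C7-C4 drops to a single bond, and N8-N3 drops to a single bond. The methyl and carbonyl groups stay on C4, and the chain stays on N8.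

As drawn, from left to right, this step is a 1,3-dipolar cycloaddition of an azide to an alkene.

The saddle point and the minima on both sides were optimised at B3LYP-D3(BJ)/def2-SVP, and every other level is a single point on those geometries. At the saddle point the reacting atoms form a ring of five atoms, with the arrangement s-cis: the non-reacting carbonyl group on C4 has its oxygen on the same side of its bond to C4 as the double bond C7-C4. What does each other level do to the barrier? What is the barrier at each level, and what is the reaction energy?

For the energies, unless something else is named, barriers are counted from the separated molecules and given in electronic energy, in the gas phase, at B3LYP-D3(BJ)/def2-SVP.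

Begin with a change of basis set alone: going from B3LYP-D3(BJ)/def2-SVP to B3LYP-D3(BJ)/def2-TZVP//B3LYP-D3(BJ)/def2-SVP, in electronic energy in the gas phase, raises the barrier, counted from the separated molecules, by 5.8 kcal/mol. Now a change of functional with the basis set held: going from B3LYP-D3(BJ)/def2-SVP to PBE0-D3(BJ)/def2-SVP//B3LYP-D3(BJ)/def2-SVP, in electronic energy in the gas phase, moves the barrier, counted from the separated molecules, by 0.5 kcal/mol: the two values count as about the same. Two levels remain, each with a change of both functional and basis set. For the first of them, going from B3LYP-D3(BJ)/def2-SVP to M06-2X/6-311+G(d,p)//B3LYP-D3(BJ)/def2-SVP, in electronic energy in the gas phase, raises the barrier, counted from the separated molecules, by 6.3 kcal/mol. For the second, going from B3LYP-D3(BJ)/def2-SVP to ωB97X-D/6-311+G(d,p)//B3LYP-D3(BJ)/def2-SVP, in electronic energy in the gas phase, raises the barrier, counted from the separated molecules, by 6.5 kcal/mol.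

Next come the barriers themselves, starting at the level of the geometries, where the calculation finds a barrier of 10.1 kcal/mol at B3LYP-D3(BJ)/def2-SVP in the gas phase, in electronic energy, above the separated molecules. In the order of the shifts, the next entry is a barrier of 15.9 kcal/mol at B3LYP-D3(BJ)/def2-TZVP//B3LYP-D3(BJ)/def2-SVP in the gas phase, in electronic energy, above the separated molecules. After it stands a barrier of 9.6 kcal/mol at PBE0-D3(BJ)/def2-SVP//B3LYP-D3(BJ)/def2-SVP in the gas phase, in electronic energy, above the separated molecules. The third single point yields a barrier of 16.4 kcal/mol at M06-2X/6-311+G(d,p)//B3LYP-D3(BJ)/def2-SVP in the gas phase, in electronic energy, above the separated molecules. The fourth yields a barrier of 16.6 kcal/mol at ωB97X-D/6-311+G(d,p)//B3LYP-D3(BJ)/def2-SVP in the gas phase, in electronic energy, above the separated molecules.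

The reaction energies remain, taken in the same order of levels. The step starts here with a -25.7 kcal/mol reaction energy at B3LYP-D3(BJ)/def2-SVP in the gas phase, in electronic energy, between the separate, relaxed molecules of the two sides. Next comes a -17.6 kcal/mol reaction energy at B3LYP-D3(BJ)/def2-TZVP//B3LYP-D3(BJ)/def2-SVP in the gas phase, in electronic energy, between the separate, relaxed molecules of the two sides. The entry after that is a -33.8 kcal/mol reaction energy at PBE0-D3(BJ)/def2-SVP//B3LYP-D3(BJ)/def2-SVP in the gas phase, in electronic energy, between the separate, relaxed molecules of the two sides. Then the step has a -28.3 kcal/mol reaction energy at M06-2X/6-311+G(d,p)//B3LYP-D3(BJ)/def2-SVP in the gas phase, in electronic energy, between the separate, relaxed molecules of the two sides. The list closes with a -28.3 kcal/mol reaction energy at ωB97X-D/6-311+G(d,p)//B3LYP-D3(BJ)/def2-SVP in the gas phase, in electronic energy, between the separate, relaxed molecules of the two sides.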